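The bonds to be made and broken are read from `CNC(=O)[CH:7]=[CH2:3].FC(F)(F)[C:9](=[O:4])[O:2][OH:10]>>CNC(=O)[C@@H:7]1[CH2:3][O:10]1.FC(F)(F)[C:9]([OH:4])=[O:2]`: C3-O10, C7-O10 and H10-O4 form, while O10-H10 and O10-O2 break. As drawn, from left to right, this step is an epoxidation of an alkene by a peracid (the Prilezhaev reaction). Three bonds form, two break, and a further three change their order as the structures are drawn. The alkene `CNC(=O)[CH:7]=[CH2:3]` is a secondary amide of acrylic acid, with a methyl group on the nitrogen. C7 and C3 are the two carbons of its double bond. C7 carries one hydrogen and the amide carbonyl carbon, and that carbonyl carbon carries the nitrogen, which bears one hydrogen and the methyl group. C3 is the methylene end, with two hydrogens and no other group. The peracid `FC(F)(F)[C:9](=[O:4])[O:2][OH:10]` is trifluoroperacetic acid. Its chain runs from the trifluoromethyl group to C9, which is double-bonded to O4 and single-bonded to O2; O2 is joined to O10, and O10 carries H10 at the end of the chain. O10 passes from the peracid to the alkene and ends bonded to both C3 and C7. C3-C7 drops to a single bond, and these two carbons and O10 make up the ring of the product. The first product, `CNC(=O)[C@@H:7]1[CH2:3][O:10]1`, holds a three-membered ring of two carbons and one oxygen. C7 keeps its hydrogen and its amide group there and is drawn with one defined configuration, and C3 is the methylene member of the ring. H10 passes to O4, where H10-O4 forms. C9-O4 drops to a single bond and O2-C9 rises to a double bond, and the second product, `FC(F)(F)[C:9]([OH:4])=[O:2]`, is trifluoroacetic acid. The trifluoromethyl group stays on C9 throughout, and the amide nitrogen and its methyl group stand outside the list of changing bonds. Of the atoms at which bonds change, C7 alone carries a substituent on the alkene side, the amide group, and C9 carries the trifluoromethyl group on the peracid side. Counted from the complex of the two partners, the energies are electronic, at B3LYP-D3(BJ)/def2-SVP in the gas phase; how far a bond has come is measured by the share made of its change in Wiberg bond order from end to end of the path. This step's barrier is 16.4 kcal/mol and its reaction energy -60.4 kcal/mol. At the saddle point C3-O10 measures 2.00 Å (bond order 0.34), C7-O10 measures 2.26 Å (bond order 0.23), H10-O4 measures 1.71 Å (bond order 0.12), O10-H10 measures 1.00 Å (bond order 0.73) and O10-O2 measures 1.82 Å (bond order 0.52). On the mean the several forming and breaking bonds have come 25% of their way at the saddle point; the 120 steps of its class computed alike show a median of 28%, eight of ten between 23% and 32%: this step lies inside that span. These steps split at their median reaction energy, -52.6 kcal/mol: the more downhill half has its saddle points at a median of 27%, the other half at 29%: in this class the bonds have come less far at the saddle points of the more downhill steps; this step is of the more downhill half. Its class beside two others computed alike, in the order of their median reaction energies; each gives that median and the median of how far the bonds have come at the saddle points: this step's own class, 120 steps: -52.6 kcal/mol, 28%; 165 steps of the kind a hetero-Diels-Alder reaction of a heterodiene with an alkene: -29.0 kcal/mol, 35%; 508 steps of the kind a [1,5]-sigmatropic hydrogen shift: -3.4 kcal/mol, 49%. Within 5 points of the median of this step's class: there lie eight of ten or more of its steps, and so much a next step of the class has to allow for; less far the more downhill that next step is.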